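Start with what the drawing of `O=CC[C@H:2]1C[NH:6]1` shows. C2 and N6 are neighbours in a three-membered ring made of two carbons and one nitrogen. C2 carries H2 and a methylene arm that ends in an aldehyde group. N6 carries one hydrogen of its own and a lone pair.

In the step, H2 moves from the carbon to the nitrogen next door: C2-H2 breaks and N6-H2 forms. The ring atoms stay joined as they were, and the aldehyde arm is drawn unchanged. The product `O=CC[C-:2]1C[NH2+:6]1` is drawn with a negative formal charge on C2 and a positive one on N6, which now holds two hydrogens. So two opposite charges stand on adjacent ring atoms, where the starting material had none.

Two questions come from this for anyone who wants to use the number. How high is the barrier for moving a hydrogen between two directly bonded atoms? And how does the answer depend on the level that is asked?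

A word on conventions: barriers are counted from the minimum at the reactant end of the path; unless something else is named they are given in electronic energy, in the gas phase, at B3LYP-D3(BJ)/def2-SVP. The geometries of the saddle point and of both end minima come from that same level.

For the hydrogen shift the calculation finds a barrier of 77.8 kcal/mol in electronic energy above the minimum at the reactant end of the path at B3LYP-D3(BJ)/def2-SVP in the gas phase. The charged product lies at a reaction energy of 54.0 kcal/mol in electronic energy between the minima at the two ends of the path at B3LYP-D3(BJ)/def2-SVP in the gas phase.

Next the Minnesota level, as a single point on those structures. Here the same step has a barrier of 79.3 kcal/mol in electronic energy above the minimum at the reactant end of the path at M06-2X/def2-TZVP//B3LYP-D3(BJ)/def2-SVP in the gas phase. Set against the starting number, in electronic energy in the gas phase, the change from B3LYP-D3(BJ)/def2-SVP to M06-2X/def2-TZVP//B3LYP-D3(BJ)/def2-SVP raises the barrier, counted from the minimum at the reactant end of the path, by 1.5 kcal/mol. The end points are separated by a reaction energy of 53.7 kcal/mol in electronic energy between the minima at the two ends of the path at M06-2X/def2-TZVP//B3LYP-D3(BJ)/def2-SVP in the gas phase.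

The third level is treated in the same way. It yields a barrier of 76.6 kcal/mol in electronic energy above the minimum at the reactant end of the path at ωB97M-V/def2-TZVP//B3LYP-D3(BJ)/def2-SVP in the gas phase, with a reaction energy of 53.0 kcal/mol in electronic energy between the minima at the two ends of the path at ωB97M-V/def2-TZVP//B3LYP-D3(BJ)/def2-SVP in the gas phase. As for the shift, in electronic energy in the gas phase, the change from B3LYP-D3(BJ)/def2-SVP to ωB97M-V/def2-TZVP//B3LYP-D3(BJ)/def2-SVP lowers the barrier, counted from the minimum at the reactant end of the path, by 1.3 kcal/mol.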